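Let us write the step on the board and look at it for a while: `C1(=O)/C(Oc2c1cccc2)=C/c1cc[c:1]([cH:3][cH:4]1)NCc1ccccc1.[CH3:8]>>[CH3:8][C@H:3]1[CH:4]C(/C=C2\Oc3c(cccc3)C2=O)=CC=[C:1]1NCc1ccccc1`.

The forecaster reasoned that addition at C3 would cost the ring its aromatic character. The change drawn is an attack of a small carbon radical at a ring carbon of a six-membered aromatic ring.

We can read the atoms off the drawing. C1 carries the benzylamino group, C3 is its neighbour in the ring, and C4 lies between C3 and the ring carbon bearing the exocyclic double bond. C8 is the methyl carbon. In the product C3-C8 is a new bond, and C4-C3 and C3-C1 are drawn as single bonds.

The forecaster expected the new carbon-carbon sigma bond to pay back much of the lost stabilisation. The step should then be exothermic, and the forecaster pictured an early transition state with a long forming bond. The forecaster thought the C3-C8 distance would be typical of methyl addition to an arene.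

The forecaster judged that the substituents should have only a small effect on the height. The nitrogen lone pair on C1 should help the developing spin at C1. The forecaster reasoned that the nitrogen would also enrich C3, but it argued that the nearly neutral methyl radical would gain little from that. The spin was thought to stop short of the ring carbon bearing the alkene, so the forecaster concluded that the extended enone could not delocalise it directly. The forecaster expected an electronic barrier somewhat below that of plain benzene.

The free energy barrier should then be dominated by entropy, since two separated species would combine into one and the methyl radical would give up its translational and rotational freedom. The forecaster expected soft modes in the transition state to recover some of that. The forecaster concluded with one figure for the barrier and one for C3-C8.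

Now we turn to the calculation. For everything from here on, counting starts at the separated molecules, with gas-phase free energy (298 K and 1 atm, low modes after Grimme). The neural network potential OrbMol v2 yielded the geometries and energies.

Let us take the height of the step. The calculation gives the step a 19.5 kcal/mol barrier. The blind guess of 17.0 kcal/mol for the barrier proved 2.5 kcal/mol too low. The balance of the step comes out as a reaction energy of -3.6 kcal/mol, between the separated, relaxed molecules of the two sides. The path started from one starting conformer.

How far do the ring bonds at C3 change? In the reactant we write down C4-C3 measuring 1.38 Å at the reactant end and C3-C1 measuring 1.40 Å in the path's first minimum. The transition state has C4-C3 at 1.40 Å at the transition state and C3-C1 measuring 1.43 Å in the transition structure. The product has C4-C3 of length 1.50 Å at the path's end and C3-C1 measuring 1.50 Å at the path's product end. The new bond in the product shows a C3-C8 distance of 1.55 Å at the path's end.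

And the new bond at the saddle point? Here the optimised structure has C3-C8 at 2.19 Å at the transition state. The forecast of 2.29 Å for C3-C8 lay 0.10 Å too long. The potential stands in for ωB97M-V/def2-TZVPD. To match DFT on steps of this kind, the energy of the separated reactants was raised by four tenths of a kcal/mol.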